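Faced with `c1ccc(C/[CH:7]=[S+:3]/[O-:5])cc1.CC(=O)[C:2]#[CH:6]>>CC(=O)[C:2]1=[CH:6][O:5][S:3][C@@H:7]1Cc1ccccc1`, the forecaster thought of a sulfine whose carbon and oxygen ends would add across the triple bond.

The step drawn here, read from left to right, is a 1,3-dipolar cycloaddition of a sulfine (a thiocarbonyl oxide) to an alkyne. Partner A is `[O-:5]/[S+:3]=[CH:7]/Cc1ccccc1`, which bears S3, O5 and C7, and partner B is `[CH:6]#[C:2]C(C)=O`, which bears C2 and C6.

What must change? In the product the atoms O5, S3, C7, C2 and C6 make a five-membered ring. Two bonds form, C7-C2 and O5-C6. C7-S3 drops to a single bond, and C2-C6 drops to a double bond. The benzyl group stays on C7 and the acetyl group stays on C2.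

Which end of the sulfine should go to which alkyne carbon? The forecaster reasoned that O5 would be the nucleophilic end of the dipole, given its formal negative charge. It argued that the acetyl group would polarise the triple bond and make the terminal carbon C6 the electrophilic position. It expected the softer carbon end C7 to suit C2. The forecaster inferred two unequal contacts at the transition state, with O5-C6 the tighter and C7-C2 still long.

How high should the climb be? The forecaster thought that an alkyne would be a poorer partner for the dipole than an alkene. It reasoned that the sulfine would also have to bend at sulfur to reach the ring. The forecaster judged that the acetyl group on the alkyne and a reactive dipole should keep that cost within reach.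

What should the transition state look like? The forecaster concluded that it would sit central between reactants and product, with one forming bond well along and the other still long.

What stands at the saddle point in the calculation? There is a single imaginary frequency of 419i cm-1, and the path has a single stage.

How long are the two contacts there? The optimised structure has C7-C2 at 2.43 Å at the transition state. The forecast of 2.50 Å for C7-C2 is 0.07 Å longer than the calculated value and counts as a hit.

At the oxygen end the structure has O5-C6 at 1.92 Å. The forecast of 2.05 Å for O5-C6 is 0.13 Å longer than the calculated value and counts as a hit. The closed ring has C7-C2 at 1.52 Å at the product end of the path and O5-C6 at 1.33 Å.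

Where do the frontier orbitals lie? Partner A has the HOMO of partner A at -6.6 eV at B3LYP-D3(BJ)/def2-SVP and the LUMO of partner A at -1.9 eV at B3LYP-D3(BJ)/def2-SVP. Partner B has the HOMO of partner B at -7.4 eV at B3LYP-D3(BJ)/def2-SVP and the LUMO of partner B at -1.8 eV at B3LYP-D3(BJ)/def2-SVP. Of the two possible pairings, the gap from the HOMO of partner B to the LUMO of partner A at B3LYP-D3(BJ)/def2-SVP, 5.5 eV, is larger than the gap from the HOMO of partner A to the LUMO of partner B at B3LYP-D3(BJ)/def2-SVP, 4.8 eV.

How far have the bonds come? For this question, the charges are IAO charges and the bond orders are of Wiberg's kind, in the IAO basis, at B3LYP-D3(BJ)/def2-SVP. The two new contacts carry a C7-C2 bond order of 0.24 at the transition state and an O5-C6 bond order of 0.42. The bonds of the old framework carry a C7-S3 bond order of 1.42, a C2-C6 bond order of 2.38 and an O5-S3 bond order of 1.09. In terms of progress, C7-C2 stands at 24% of its change in bond order, and O5-C6 stands at 35% of its change in bond order. On average the two forming bonds stand at 29% of their change in bond order. Across the pair of molecules, partner A has given up 0.11 e of charge at the transition state, and partner B has taken up 0.11 e of charge at the transition state. The blind forecast that the transition state would be central does not hold: the transition state is early.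

That leaves the energies. Here unless something else is named, an energy here is a free energy (low modes after Grimme, 1 M) at ωB97M-V/def2-TZVP on geometries from B3LYP-D3(BJ)/def2-SVP in the gas phase, and a barrier is counted from the complex of the two partners. The step as a whole carries a -49.3 kcal/mol reaction energy in free energy (low modes after Grimme, 1 M) between the minima at the two ends of the path at ωB97M-V/def2-TZVP//B3LYP-D3(BJ)/def2-SVP in the gas phase.

And the climb to the saddle point? The calculation gives a barrier in free energy (low modes after Grimme, 1 M) above the complex of the two partners at ωB97M-V/def2-TZVP//B3LYP-D3(BJ)/def2-SVP in the gas phase that comes to 23.3 kcal/mol. The blind forecast of 25.0 kcal/mol for the barrier in free energy (low modes after Grimme, 1 M) above the complex of the two partners at ωB97M-V/def2-TZVP//B3LYP-D3(BJ)/def2-SVP in the gas phase lies 1.7 kcal/mol over the calculated value and counts as a hit.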